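I start with what the forecaster had. It saw the structures, the bonds that change, the level and the medium. It saw no number of the calculation. The drawing in front of it was this: `CC(C)(C)[C:6]#[N+:4][CH2-:9].CCO[C:5]#[CH:2]>>CCO[C:5]1=[CH:2][CH2:9][N:4]=[C:6]1C(C)(C)C`. As drawn, from left to right, this step is a 1,3-dipolar cycloaddition of a nitrile ylide to an alkyne. Partner A is `[CH2-:9][N+:4]#[C:6]C(C)(C)C`, which bears N4, C6 and C9, and partner B is `[CH:2]#[C:5]OCC`, which bears C2 and C5.

I read the atoms off the drawing. In partner A, C6 carries the tert-butyl group and is joined to N4 by a triple bond. N4 bears the formal plus charge. C9 is a methylene end with the formal minus charge. In partner B, C5 carries the ethoxy group and C2 is the terminal carbon with its hydrogen. Two bonds form: C6-C5 and C9-C2. The product is a five-membered ring with one nitrogen in it.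

Now I follow the forecaster's reasoning. The forecaster judged the pairing a poor one: a strongly nucleophilic dipole would meet an alkyne that was itself electron-rich. The forecaster concluded that orbital help at the transition state would stay weak, and that this would show in the barrier. The forecaster reasoned that the oxygen lone pair would make C5 the more positive alkyne carbon. The forecaster mistook C2, which the ethoxy group makes the nucleophilic end of the alkyne, for the end best able to take up charge, and so reasoned that C9 should attack it. C9-C2 should be the shorter forming bond at the transition state. C6-C5 should stay the longer one, with the tert-butyl group on C6 coming up against the ethoxy group on C5. The forecaster thought that this approach would also add to the barrier. The forecaster reasoned that closing to a stabilised cyclic imine would release much energy, and that the transition state would come early with both forming bonds still long.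

Now the calculation. The saddle point comes with a single imaginary frequency of 260i cm-1. The path has a single stage.

I begin with C6-C5. The optimised structure has a C6-C5 distance of 2.33 Å at the transition state. The forecast of 2.60 Å for C6-C5 is 0.27 Å longer than the calculated value.

I move to the other forming bond. Here the saddle point shows a C9-C2 distance of 2.76 Å. The forecast of 2.20 Å for C9-C2 is 0.56 Å shorter than the calculated value.

Where do these two bonds end up? The calculation has a C6-C5 distance of 1.49 Å at the product end of the path and a C9-C2 distance of 1.50 Å. I look at the motion itself too. C6-C5 makes up 41% of the stretching of the two forming bonds in the imaginary mode, and C9-C2 makes up 59% of the stretching of the two forming bonds in the imaginary mode.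

I turn to bond orders now. Bond orders are Wiberg bond orders in the IAO basis and charges are IAO charges, at B3LYP-D3(BJ)/def2-SVP. The forming bonds come to a C6-C5 bond order of 0.21 at the transition state and a C9-C2 bond order of 0.16. The bonds that the partners bring along stand at a C5-C2 bond order of 2.57 and a C9-N4 bond order of 1.50.

How far have the new bonds come? C6-C5 has covered 20% of the way to its product bond order, and C9-C2 has covered 15% of the way to its product bond order. The two forming bonds have made 17% of their change in bond order on average. The blind forecast that the transition state would be early holds: this is an early transition state.

Does charge move between the partners? Partner A has given up 0.14 e of charge at the transition state, and partner B has taken up 0.14 e of charge at the transition state.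

What about the frontier orbitals? Partner A brings the HOMO of partner A at -5.3 eV at B3LYP-D3(BJ)/def2-SVP and the LUMO of partner A at -0.2 eV at B3LYP-D3(BJ)/def2-SVP. Partner B brings the HOMO of partner B at -6.5 eV at B3LYP-D3(BJ)/def2-SVP and the LUMO of partner B at 1.3 eV at B3LYP-D3(BJ)/def2-SVP. The two crossings are a gap of 6.4 eV from the HOMO of partner B to the LUMO of partner A at B3LYP-D3(BJ)/def2-SVP and a gap of 6.6 eV from the HOMO of partner A to the LUMO of partner B at B3LYP-D3(BJ)/def2-SVP.

Energies come next. Energies are given in electronic energy at ωB97M-V/def2-TZVP//B3LYP-D3(BJ)/def2-SVP in the gas phase and a barrier is counted from the complex of the two partners, unless something else is named. For the whole step I get a reaction energy that comes to -100.6 kcal/mol in electronic energy between the minima at the two ends of the path at ωB97M-V/def2-TZVP//B3LYP-D3(BJ)/def2-SVP in the gas phase.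

What does bending the partners into shape cost? The electronic distortion energy of partner A at B3LYP-D3(BJ)/def2-SVP in the gas phase, 7.3 kcal/mol, and that of partner B, 7.2 kcal/mol, are about the same. The 7.3 kcal/mol of electronic energy to distort partner A, the 7.2 kcal/mol of electronic energy to distort partner B and the electronic interaction energy of -11.6 kcal/mol between them add up to the barrier of 2.9 kcal/mol in electronic energy above the separated molecules at B3LYP-D3(BJ)/def2-SVP in the gas phase.

I check the effect of a continuum around the molecules. At B3LYP-D3(BJ)/def2-SVP, in electronic energy, the SMD (solvation model based on density) continuum model of acetonitrile in place of the gas phase raises the barrier, counted from the separated molecules, by 2.3 kcal/mol. At B3LYP-D3(BJ)/def2-SVP, in electronic energy, the SMD (solvation model based on density) continuum model of toluene in place of the gas phase raises the barrier, counted from the separated molecules, by 1.6 kcal/mol.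

Now the height I have been heading for. The step has a barrier that comes to 10.5 kcal/mol in electronic energy above the complex of the two partners at ωB97M-V/def2-TZVP//B3LYP-D3(BJ)/def2-SVP in the gas phase. The blind forecast of 14.0 kcal/mol for the barrier in electronic energy above the complex of the two partners at ωB97M-V/def2-TZVP//B3LYP-D3(BJ)/def2-SVP in the gas phase lies 3.5 kcal/mol over the calculated value.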